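`C[CH:9]=[N+:7]=[N-:3].COC[C:5]#[N:1]>>COC[C:5]1=[N:1][N:3]=[N:7][C@H:9]1C`

`C[CH:9]=[N+:7]=[N-:3].FC(F)(F)[C:5]#[N:1]>>C[C@H:9]1[N:7]=[N:3][N:1]=[C:5]1C(F)(F)F`

Taken from left to right as drawn, the one reaction is a 1,3-dipolar cycloaddition of a diazo compound to a cyano group and so is the other.

One group is all that separates the two drawings: the methoxymethyl member carries a methoxymethyl group on C5, and the trifluoromethyl member carries a trifluoromethyl group there. On the left-hand side of each reaction stand two separate molecules. One is the diazo compound, in which C9 bears a methyl group and a hydrogen and is doubly bonded to N7, and N7 is doubly bonded to N3, with a formal plus charge on N7 and a formal minus charge on N3. The other holds the cyano group, with C5 triple-bonded to N1. On the right-hand side of each reaction stands one neutral molecule, with a ring of five atoms running C5, N1, N3, N7, C9 and back to C5. Two bonds form, C9-C5 and N3-N1. No link between two atoms is gone, but C9-N7 drops to a single bond, C5-N1 drops to a double bond, and both formal charges are gone. C9 on the right-hand side is a stereocentre. On both sides the changed group is bonded directly to C5, an atom whose bonds change.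

Which member has the lower, that is the more negative, reaction energy is said only for differences above 1.0 kcal/mol; structures are not part of the comparison: reactants and products are those optimised at B3LYP-D3(BJ)/def2-SVP for both levels; one definition serves both members: right-hand side less left-hand side, taken between the separate, relaxed molecules of the two sides; gas phase and electronic energy are common to the four reaction energies.

The methoxymethyl member has a reaction energy of -10.7 kcal/mol at B3LYP/def2-SVP, the trifluoromethyl member one of -16.2 kcal/mol; the difference comes to 5.5 kcal/mol, and the lower value belongs to the trifluoromethyl member.

The reaction energies at B3LYP-D3(BJ)/def2-SVP are -16.0 kcal/mol (the methoxymethyl member) and -21.5 kcal/mol (the trifluoromethyl member); the two differ by 5.5 kcal/mol, with the trifluoromethyl member the lower.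

On paper, the trifluoromethyl member's reaction forwards and the methoxymethyl member's backwards add up to an exchange, whose energy is the trifluoromethyl member's reaction energy less the methoxymethyl member's.

The shifts from B3LYP/def2-SVP to B3LYP-D3(BJ)/def2-SVP are -5.3 kcal/mol (the methoxymethyl member) and -5.3 kcal/mol (the trifluoromethyl member): the difference stays at -5.5 kcal/mol, the same to the tenth.

Within the class (47 counted pairs from 39 reactions), the median sizes are 5.9 kcal/mol for the shift of a reaction energy and 0.9 kcal/mol for the change of a difference; in eight pairs out of ten the change stays at 2.2 kcal/mol or less; ranking is possible at B3LYP/def2-SVP for 34 pairs: at B3LYP-D3(BJ)/def2-SVP the ranking comes out the same in 33, opposite in none, too close to call in 1; that count includes this pair.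

In the case of one more pair from this class, take the difference at B3LYP-D3(BJ)/def2-SVP to be its value at B3LYP/def2-SVP: within 2.2 kcal/mol of that value eight times out of ten; of the 34 ranked pairs the ranking survives in 33; for a single reaction energy the median shift is 5.9 kcal/mol, two times the difference's 0.9 kcal/mol or more; what is measured is the change of level, not the error of either level.

The rule holds exactly here: the difference is the same to the tenth at both settings; the trifluoromethyl member stays the lower member, at B3LYP/def2-SVP and at B3LYP-D3(BJ)/def2-SVP.

How often such an estimate holds was counted on some computed cases of the class; for further cases it may hold less often.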